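`C[N+:8](C)([O-:5])[C@@:4]1(C2OCCO2)CC[CH2:6]1`

H6-O5 forms, H6-C6 breaks and C4-N8 breaks in `C[N+:8](C)([O-:5])[C@@:4]1(C2OCCO2)CC[CH2:6]1>>C[N:8](C)[OH:5].C1COC([C:4]2=[CH:6]CC2)O1`. As drawn, from left to right, this step is a Cope elimination. The reactant `C[N+:8](C)([O-:5])[C@@:4]1(C2OCCO2)CC[CH2:6]1` is an amine oxide: N8 carries a formal positive charge, two methyl groups, C4, and O5 with a formal negative charge. C4 is a member of a four-membered carbon ring and also carries a five-membered dioxolane ring, joined through the carbon that stands between the two ring oxygens. C6 is a ring neighbour of C4 and carries H6 and one further hydrogen. H6 passes from C6 to O5, and C6-C4 rises to a double bond. One product is dimethylhydroxylamine `C[N:8](C)[OH:5]`, in which O5 bears the former H6 and N8 and O5 carry no formal charge. The other is the cyclobutene `[CH:6]1=[C:4](C2OCCO2)CC1`, with the dioxolane ring on its alkene carbon C4 and a single hydrogen on C6. The zero of every barrier is the reactant at its lowest located minimum; no structure was relaxed in a solvent model: each such model acts on the gas-phase geometries as they are; all barriers rest on electronic energies from B3LYP-D3(BJ)/def2-SVP. For this step the calculation gives a barrier of 26.3 kcal/mol in a conductor-like polarizable continuum model of acetonitrile and of 25.0 kcal/mol in the SMD (solvation model based on density) continuum model of acetonitrile; the shift with the change of model is -1.3 kcal/mol. Across the 64 steps counted in this class, this change of model moves the barrier by -1.2 kcal/mol in the median; -1.6 kcal/mol to -0.8 kcal/mol covers eight of ten steps; this step, itself counted, lies within that span. For a further step that belongs to this class, the estimate of the barrier in the SMD model of acetonitrile is the value in the conductor-like model of acetonitrile less 1.2 kcal/mol; the margin on that is 0.4 kcal/mol, the span's greatest distance from the median; the margin is as wide as the shift scatters in the class and says nothing of a model's accuracy. With this step's own numbers the rule reads 26.3 kcal/mol less 1.2 kcal/mol, or 25.1 kcal/mol, beside 25.0 kcal/mol computed in the SMD model of acetonitrile; the two lie 0.1 kcal/mol apart, inside the margin; had nothing been taken off, 1.3 kcal/mol would lie between the two. On the same geometries the more reliable ωB97M-V/def2-TZVP puts this step's gas-phase barrier 9.2 kcal/mol higher than B3LYP-D3(BJ)/def2-SVP does.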